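`NC(=O)[CH:4]=[CH2:7].N#Cc1cccc([C:5](=[O:10])[O:9][OH:2])c1`

An amide group sits on C4, and C7 is a bare methylene end of the double bond C7-C4, in the reaction `NC(=O)[CH:4]=[CH2:7].N#Cc1cccc([C:5](=[O:10])[O:9][OH:2])c1>>NC(=O)[C@H:4]1[CH2:7][O:2]1.N#Cc1cccc([C:5]([OH:10])=[O:9])c1`. In the partner, O2 carries H2 and is joined to O9; O9 stands on C5, which also bears the doubly bonded O10 and a ring with a cyano group.

As drawn, from left to right, this step is an epoxidation of an alkene by a peracid (the Prilezhaev reaction).

Three bonds form, C7-O2, C4-O2 and H2-O10, and two break, O2-H2 and O2-O9.

From these structures the forecaster reasoned that the amide group on C4 would pull electron density from the double bond. That should make the alkene a poor nucleophile toward O2 and should raise the barrier. It reasoned that the cyano group would make O2 a somewhat better electrophile and would partly compensate.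

The forecaster reasoned that positive charge at C4 would be unfavorable beside the amide carbonyl, so O2 should lean toward C7 and C7-O2 should be the more advanced bond, but it had the charge argument backward: an electrophile that bonds first to C7 leaves the positive charge on C4. It expected H2 to stay on O2 until O2-O9 was largely broken, so that O2-H2 would trail C7-O2.

The forecaster expected the transition state to lie at a central place between complex and products, with O2-O9 and the new carbon-oxygen bonds each changed to a like degree. It expected a single continuous stage through one saddle point.

Now to the calculation: energies are given in electronic energy at B3LYP-D3(BJ)/def2-SVP in the gas phase and a barrier is counted from the complex of the two partners, unless something else is named, and the bond orders are of Wiberg's kind, in the IAO basis. Look at the bonds around O2: 25% into the stretch of the path in which the bonds change, the electronic energy at B3LYP-D3(BJ)/def2-SVP in the gas phase stands at 17.4 kcal/mol above the complex of the two partners; C7-O2 is 2.15 Å long (bond order 0.19), C4-O2 is 2.34 Å long (0.14), H2-O10 is 1.64 Å long (0.14), O2-H2 is 1.00 Å long (0.72), O2-O9 is 1.67 Å long (0.72).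

Where along this stretch does the transition state lie? The transition state lies at 41% of the stretch of the path in which the bonds change. The blind forecast that the transition state would be central does not hold: the several forming and breaking bonds have made 28% of their change in bond order at the transition state, on average: by that measure (under 40% early, over 60% late) it is early; where it lies on the way, in per cent of the stretch, is another measure.

How high is the transition state? The calculation gives a barrier of 28.7 kcal/mol at ωB97M-V/def2-TZVP//B3LYP-D3(BJ)/def2-SVP in the gas phase, in electronic energy, above the complex of the two partners. Beside it stands a barrier of 19.8 kcal/mol at B3LYP-D3(BJ)/def2-SVP in the gas phase, in electronic energy, above the complex of the two partners. The blind forecast of 20.0 kcal/mol for the barrier in electronic energy above the complex of the two partners at B3LYP-D3(BJ)/def2-SVP in the gas phase turned out 0.2 kcal/mol too high, which counts as a hit.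

Look again at the bonds to O2: 49% into the stretch of the path in which the bonds change, the electronic energy at B3LYP-D3(BJ)/def2-SVP in the gas phase stands at 19.2 kcal/mol above the complex of the two partners; C7-O2 is 1.90 Å long (bond order 0.45), C4-O2 is 2.13 Å long (0.32), H2-O10 is 1.57 Å long (0.19), O2-H2 is 1.03 Å long (0.67), O2-O9 is 1.90 Å long (0.43). At 49% of that stretch the path is not yet at its end: the energy there lies 77.6 kcal/mol above the minimum at the product end of the path. The whole step has a -58.4 kcal/mol reaction energy at B3LYP-D3(BJ)/def2-SVP in the gas phase, in electronic energy, between the minima at the two ends of the path.

Do the bonds change together or one after the other? The blind forecast that C7-O2 would change before O2-H2 along the path holds: along the path C7-O2 changes before O2-H2. Along the path O2-O9 changes before O2-H2, and along the path H2-O10 and O2-H2 change together.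

Does the path break into separate stages? The blind forecast that the path would run in one stage holds: the path runs in one stage.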